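`CC[S:4][O:2][CH2:1][C:7]#[C:6]C(C)C`

Start with the groups around the reacting atoms. An ethyl group sits on S4, and S4 is bonded to O2. O2 links sulfur to the methylene carbon C1, and C1 is attached to the alkyne carbon C7. The other alkyne carbon, C6, carries an isopropyl group. The reaction as drawn is `CC[S:4][O:2][CH2:1][C:7]#[C:6]C(C)C>>CC[S@:4](=[O:2])[C:6](C(C)C)=[C:7]=[CH2:1]`.

The step drawn here, read from left to right, is a [2,3]-sigmatropic rearrangement of a propargylic sulfenate to an allenyl sulfoxide.

Reading the two sides, C1-O2 breaks and C6-S4 forms. O2-S4 rises to a double bond, and so does C7-C1. The carbons C6, C7 and C1 end up as an allene, with the isopropyl group still on C6 and C1 as a methylene end.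

The calculation located the saddle point and the minima on both sides at B3LYP-D3(BJ)/def2-SVP in the gas phase, and every other level here is a single point on those structures. At the saddle point the reacting atoms form a ring of five atoms. How high is the barrier for this step at the level of the geometry? What does each other level give, and how far does each number lie from the first?

For all that comes, unless something else is named, barriers are counted from the reactant at its lowest located minimum and given in electronic energy, in the gas phase, at B3LYP-D3(BJ)/def2-SVP. The level of the geometry yields a barrier of 22.0 kcal/mol at B3LYP-D3(BJ)/def2-SVP in the gas phase, in electronic energy, above the reactant at its lowest located minimum. Next comes a barrier of 23.6 kcal/mol at B3LYP/6-31G(d)//B3LYP-D3(BJ)/def2-SVP in the gas phase, in electronic energy, above the reactant at its lowest located minimum. A single point with another functional on the basis set of the geometry shows a barrier of 22.9 kcal/mol at PBE0-D3(BJ)/def2-SVP//B3LYP-D3(BJ)/def2-SVP in the gas phase, in electronic energy, above the reactant at its lowest located minimum. Three single points remain, one functional on three basis sets. The first shows a barrier of 28.7 kcal/mol at ωB97X-D/def2-SVP//B3LYP-D3(BJ)/def2-SVP in the gas phase, in electronic energy, above the reactant at its lowest located minimum. The second shows a barrier of 26.5 kcal/mol at ωB97X-D/6-311+G(d,p)//B3LYP-D3(BJ)/def2-SVP in the gas phase, in electronic energy, above the reactant at its lowest located minimum. The third shows a barrier of 23.3 kcal/mol at ωB97X-D/def2-TZVP//B3LYP-D3(BJ)/def2-SVP in the gas phase, in electronic energy, above the reactant at its lowest located minimum.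

Now the other end of the step, the product set against the reactant. The level of the geometry yields a 3.8 kcal/mol reaction energy at B3LYP-D3(BJ)/def2-SVP in the gas phase, in electronic energy, between the reactant and the product, each at its lowest located minimum. The next two levels show a 5.8 kcal/mol reaction energy at B3LYP/6-31G(d)//B3LYP-D3(BJ)/def2-SVP in the gas phase, in electronic energy, between the reactant and the product, each at its lowest located minimum and a 2.9 kcal/mol reaction energy at PBE0-D3(BJ)/def2-SVP//B3LYP-D3(BJ)/def2-SVP in the gas phase, in electronic energy, between the reactant and the product, each at its lowest located minimum. The last three come to a 6.6 kcal/mol reaction energy at ωB97X-D/def2-SVP//B3LYP-D3(BJ)/def2-SVP in the gas phase, in electronic energy, between the reactant and the product, each at its lowest located minimum, a 3.8 kcal/mol reaction energy at ωB97X-D/6-311+G(d,p)//B3LYP-D3(BJ)/def2-SVP in the gas phase, in electronic energy, between the reactant and the product, each at its lowest located minimum and a -4.0 kcal/mol reaction energy at ωB97X-D/def2-TZVP//B3LYP-D3(BJ)/def2-SVP in the gas phase, in electronic energy, between the reactant and the product, each at its lowest located minimum.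

Back to the barrier, with each single point set beside the level of the geometry. For the first of them, going from B3LYP-D3(BJ)/def2-SVP to B3LYP/6-31G(d)//B3LYP-D3(BJ)/def2-SVP, in electronic energy in the gas phase, raises the barrier, counted from the reactant at its lowest located minimum, by 1.6 kcal/mol. For the second, going from B3LYP-D3(BJ)/def2-SVP to PBE0-D3(BJ)/def2-SVP//B3LYP-D3(BJ)/def2-SVP, in electronic energy in the gas phase, moves the barrier, counted from the reactant at its lowest located minimum, by 0.9 kcal/mol: the two values count as about the same. Then come the three basis sets of the last functional. On the first, going from B3LYP-D3(BJ)/def2-SVP to ωB97X-D/def2-SVP//B3LYP-D3(BJ)/def2-SVP, in electronic energy in the gas phase, raises the barrier, counted from the reactant at its lowest located minimum, by 6.7 kcal/mol. On the second, going from B3LYP-D3(BJ)/def2-SVP to ωB97X-D/6-311+G(d,p)//B3LYP-D3(BJ)/def2-SVP, in electronic energy in the gas phase, raises the barrier, counted from the reactant at its lowest located minimum, by 4.5 kcal/mol. On the third, going from B3LYP-D3(BJ)/def2-SVP to ωB97X-D/def2-TZVP//B3LYP-D3(BJ)/def2-SVP, in electronic energy in the gas phase, raises the barrier, counted from the reactant at its lowest located minimum, by 1.3 kcal/mol.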